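Student: Which bonds change when this oxete ring opens, and what can I say about its barrier?

Tutor: Start with the groups on the ring, reading them straight from the drawing: `C1COC([C@H:4]2[CH:1]=[CH:8][O:6]2)O1>>C1COC(/[CH:4]=[CH:1]/[CH:8]=[O:6])O1`. C4 carries one hydrogen and the acetal carbon of a dioxolane, C1 and C8 each carry one hydrogen, and O6 carries no group of its own. The step drawn here, read from left to right, is a four-electron ring opening of a 2H-oxete.

Now take the reactant, `[CH:8]1=[CH:1][C@H:4](C2OCCO2)[O:6]1`, piece by piece. It holds two rings, joined by one carbon-carbon single bond. One ring has four members, three carbons and one oxygen. The other has five members, three carbons and two oxygens, and it is the cyclic acetal called a dioxolane. The path around the oxete ring runs O6, C4, C1, C8 and back to O6, with the double bond between C8 and C1. C4 is the saturated carbon of that ring, and it is drawn as a stereocentre. The dioxolane carries no labels, and its atoms keep the same bonds on both sides of the arrow.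

Four bonds between labelled atoms change. The O6-C4 bond breaks. The O6-C8 bond rises to a double bond. The C1-C4 bond rises to a double bond. The C8-C1 bond drops to a single bond.

The product, `[O:6]=[CH:8]/[CH:1]=[CH:4]/C1OCCO1`, is an open chain hanging from the dioxolane. C8 is now an aldehyde carbon, and the new carbon-carbon double bond is drawn trans, with the dioxolane on C4 and the aldehyde carbon on C1.

Gas phase, electronic energies, barriers from the reactant at its lowest located minimum; the geometries come from B3LYP-D3(BJ)/def2-SVP. Between B3LYP-D3(BJ)/def2-SVP and B3LYP-D3(BJ)/def2-TZVP this step's barrier moves by -2.3 kcal/mol: from 24.9 kcal/mol to 22.6 kcal/mol. Its class, 206 steps computed alike, has a median of -1.8 kcal/mol for that change, with eight of ten from -2.4 kcal/mol to -1.3 kcal/mol: this step lies inside that span. Add the class's median to a barrier at B3LYP-D3(BJ)/def2-SVP: in eight of ten or more of these steps the sum lay within 0.6 kcal/mol of the barrier at B3LYP-D3(BJ)/def2-TZVP; on a next step of the class allow for as much. For this step the sum is 23.1 kcal/mol and the barrier at B3LYP-D3(BJ)/def2-TZVP 22.6 kcal/mol: 0.5 kcal/mol apart, within the allowance.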